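Student: If I see only the two drawn structures, how high would I put the barrier for this shift, and what does the calculation make of such an estimate?

Tutor: Let us follow somebody who tried just that. The forecaster thought at once of a shift of carbon between two neighbouring atoms. Here is what can be read off the drawing. The reactant is `NC(=O)[N@H+:1]([O-:2])[CH2:3]O` and the product is `NC(=O)[NH:1][O:2][CH2:3]O`. N1 carries a formal positive charge, a hydrogen, the carbonyl group, the oxide oxygen O2 and the hydroxymethyl carbon C3. O2 carries the formal negative charge. C3-N1 breaks and C3-O2 forms, while N1 and O2 are bonded to each other on both sides of the arrow. The product has no formal charges.

From there the forecaster reasoned that C3 would have to bridge N1 and O2 on its way across. It reasoned that bonding of that bridged kind should be costly. Against this cost the forecaster pictured several helpers. The hydroxyl group on C3 was expected to feed a lone pair into the carbon while its tie to nitrogen slackens. The carbonyl group on N1 was thought to take up the lone pair that should appear on nitrogen as the carbon leaves. The charged oxygen next door was expected to act as a strong internal nucleophile. The forecaster assumed that the charged reactant would lie high in energy and that the neutral product would lie low, so the transition state should not come late. Weighing the cost against the helpers, the forecaster guessed a barrier somewhere in the middle range.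

For the geometry, the forecaster pictured both partial bonds to C3 as stretched beyond their normal values, and it expected the forming contact to oxygen to be the longer of the two. The forecaster judged bond making and bond breaking to be evenly advanced, and so it guessed a central transition state.

Now to the optimised structures, geometry before energy. The bond that has to go starts from a C3-N1 distance of 1.54 Å at the reactant end of the path. At the saddle point the calculation finds a C3-N1 distance of 2.02 Å at the transition state. The forecast of 1.90 Å for C3-N1 was 0.12 Å too short, which counts as a hit. The other contact of the migrating carbon shows a C3-O2 distance of 2.02 Å, on its way to a C3-O2 distance of 1.42 Å at the product end of the path. On that length, the blind forecast of 2.05 Å for C3-O2 at the transition state was 0.03 Å too long, which counts as a hit. The saddle point has a single imaginary frequency of 752i cm-1, and of the stretching of the two forming and breaking bonds in the imaginary mode, C3-O2 makes up 71%.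

Lengths alone do not tell how much bonding is left, and for that we need a convention: the bond orders are of Wiberg's kind, in the IAO basis and the charges are IAO charges, at B3LYP-D3(BJ)/def2-SVP. The migrating carbon keeps a C3-N1 bond order of 0.31 at the transition state and has a C3-O2 bond order of 0.28. Counted as progress, C3-N1 stands at 65% of its change in bond order, while C3-O2 stands at 25% of its change in bond order. By this measure bond breaking runs ahead of bond making, contrary to the forecaster's guess that they would be evenly advanced. The two forming and breaking bonds have made 45% of their change in bond order on average. As to where the saddle point lies along the way, the blind forecast that the transition state would be central holds: the transition state is central.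

A look at the charges belongs here as well. Nitrogen goes from 0.07 e on N1 at the reactant end of the path to -0.16 e on N1 at the transition state. Carbon goes from 0.07 e on C3 at the reactant end of the path to 0.19 e on C3 at the transition state.

That leaves the energies, and one more convention: unless something else is named, an energy here is an electronic energy at ωB97M-V/def2-TZVP on geometries from B3LYP-D3(BJ)/def2-SVP in the gas phase, and a barrier is counted from the minimum at the reactant end of the path. Across the whole step the computed result is a reaction energy in electronic energy between the minima at the two ends of the path at ωB97M-V/def2-TZVP//B3LYP-D3(BJ)/def2-SVP in the gas phase that comes to -15.4 kcal/mol. The climb to the bridged saddle point comes out as a barrier in electronic energy above the minimum at the reactant end of the path at ωB97M-V/def2-TZVP//B3LYP-D3(BJ)/def2-SVP in the gas phase that comes to 51.6 kcal/mol. The blind forecast of 31.0 kcal/mol for the barrier in electronic energy above the minimum at the reactant end of the path at ωB97M-V/def2-TZVP//B3LYP-D3(BJ)/def2-SVP in the gas phase was 20.6 kcal/mol too low.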